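A: Start with the drawing, `Fc1cccc([C@H:8]([CH:5]=[CH2:7])[O:2][C:6]#[N:3])c1`. C8 carries a hydrogen, the fluorophenyl ring with its fluorine in the meta position, the vinyl group made of C5 and C7, and the cyanate oxygen O2. O2 is joined to C6, and C6 is triply bonded to N3.

B: And the other side of the arrow?

A: `Fc1cccc(/[CH:8]=[CH:5]/[CH2:7][N:3]=[C:6]=[O:2])c1`. N3-C7 forms and O2-C8 breaks. The reacting atoms make a ring of six atoms at the transition state.

B: What would one expect for the climb, from the structures alone?

A: The forecaster reasoned that the cyanate group should bring its nitrogen end near C7 with ease. It reasoned that positive character would develop at C8 as the oxygen leaves, and that the aryl ring would stabilise it. The forecaster thought the new double bond next to the ring would help as well. The fluorine was expected to dampen that help slightly.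

B: And for the reaction energy?

A: The forecaster argued that the isocyanate should be the more stable arrangement, and that the product would also profit from a double bond conjugated with the ring.

B: Then numbers. Under which convention?

A: Throughout, what follows is electronic energy at ωB97M-V/def2-TZVP on geometries from B3LYP-D3(BJ)/def2-SVP in the gas phase wherever nothing else is named, with each barrier counted from the reactant at its lowest located minimum. The saddle point has a barrier in electronic energy above the reactant at its lowest located minimum at ωB97M-V/def2-TZVP//B3LYP-D3(BJ)/def2-SVP in the gas phase that comes to 15.2 kcal/mol.

B: On that height, the blind forecast of 23.0 kcal/mol for the barrier in electronic energy above the reactant at its lowest located minimum at ωB97M-V/def2-TZVP//B3LYP-D3(BJ)/def2-SVP in the gas phase was 7.8 kcal/mol too high. What of the two ends?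

A: The blind forecast of -25.0 kcal/mol for the reaction energy in electronic energy between the separate, relaxed molecules of the two sides at ωB97M-V/def2-TZVP//B3LYP-D3(BJ)/def2-SVP in the gas phase was 4.1 kcal/mol too high.

B: Now change the kind of energy.

A: For the zero-point step, going from electronic energy to electronic energy with zero-point energy at B3LYP-D3(BJ)/def2-SVP in the gas phase moves the barrier, counted from the reactant at its lowest located minimum, by 0.9 kcal/mol, which counts as about the same. Next, going from electronic energy to enthalpy at B3LYP-D3(BJ)/def2-SVP in the gas phase lowers the barrier, counted from the reactant at its lowest located minimum, by 1.2 kcal/mol. With harmonic entropy the calculation yields a barrier in free energy (harmonic, 1 atm) above the reactant at its lowest located minimum at ωB97M-V/def2-TZVP//B3LYP-D3(BJ)/def2-SVP in the gas phase that comes to 15.5 kcal/mol.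

B: What does the treatment of low modes after Grimme do?

A: Each vibration's entropy is placed between that of a harmonic oscillator and that of a free rotor, closer to the rotor the softer the vibration, while zero-point energy and enthalpy stay harmonic. Treated that way, the step has a barrier in free energy (low modes after Grimme, 1 atm) above the reactant at its lowest located minimum at ωB97M-V/def2-TZVP//B3LYP-D3(BJ)/def2-SVP in the gas phase that comes to 15.0 kcal/mol.

B: And the other standard state?

A: There one finds a barrier in free energy (harmonic, 1 M) above the reactant at its lowest located minimum at ωB97M-V/def2-TZVP//B3LYP-D3(BJ)/def2-SVP in the gas phase that comes to 15.5 kcal/mol.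

B: One more starting point remains.

A: Counted from the end of the path, the result is a barrier in electronic energy above the minimum at the reactant end of the path at ωB97M-V/def2-TZVP//B3LYP-D3(BJ)/def2-SVP in the gas phase that comes to 15.2 kcal/mol.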